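`C/[N:9]=[N+:1](\C)[N-:7]C(=O)C(F)(F)F.C[C:3]#[CH:8]>>C[N:9]1[N:1](C)[N:7](C(=O)C(F)(F)F)[CH:8]=[C:3]1C`

`C/[N:9]=[N+:1](\C)[N-:7]C(=O)C(F)(F)F.Br[C:3]#[CH:8]>>C[N:9]1[N:1](C)[N:7](C(=O)C(F)(F)F)[CH:8]=[C:3]1Br`

Read from left to right, both reactions drawn here are of one class: each is a 1,3-dipolar cycloaddition of an azimine to an alkyne.

One group separates the two reactions: C3 of the alkyne bears a methyl group in the methyl member and a bromine atom in the bromo member. The alkyne is propyne in the methyl member and bromoethyne in the bromo member; its other carbon, C8, carries a hydrogen atom in both. The partner in both reactions is one azimine, a chain of three nitrogen atoms. Its end atom N9 bears a methyl group and is joined by a double bond to the central N1, which bears a second methyl group and a formal positive charge. The other end atom, N7, carries a formal negative charge and a trifluoroacetyl group. Two bonds form in each reaction, N9-C3 and N7-C8, and no bond breaks. N9-N1 drops to a single bond, and C3-C8, a triple bond in the alkyne, is a double bond in the product. The changed group sits directly on C3, an atom of the new N9-C3 bond. Each product is a neutral five-membered ring of N9, N1, N7, C8 and C3, with methyl groups on N9 and N1, the trifluoroacetyl group on N7, and the methyl group or the bromine atom on C3.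

The kind of energy and the medium stay the same throughout: electronic energy, in the gas phase; no lower barrier is named where the two lie within 1.0 kcal/mol; either member's barrier starts from the separated molecules; the energies at both levels rest on the geometries optimised at B3LYP-D3(BJ)/def2-SVP. The barriers at M06-2X/def2-TZVP are 15.5 kcal/mol for the methyl member and 13.7 kcal/mol for the bromo member, a gap of 1.8 kcal/mol with the bromo member as the lower. At ωB97M-V/def2-TZVP the barrier is 14.6 kcal/mol for the methyl member and 11.9 kcal/mol for the bromo member: the two lie 2.7 kcal/mol apart, and the bromo member has the lower barrier. Set against M06-2X/def2-TZVP, ωB97M-V/def2-TZVP moves the methyl member's barrier by -0.9 kcal/mol and the bromo member's by -1.8 kcal/mol; the gap between the two, counted as the bromo member's barrier less the methyl member's, changes from -1.8 kcal/mol to -2.7 kcal/mol, by 0.9 kcal/mol. Over 570 counted pairs, made of 377 reactions of this class, barriers move by 1.0 kcal/mol in the median, gaps by 0.4 kcal/mol, each taken without its sign; in eight of ten pairs the gap moves by 0.8 kcal/mol at most; counted over the 402 pairs whose gap is called at M06-2X/def2-TZVP: the same order at ωB97M-V/def2-TZVP in 358, the other order in none, too close to call in 44; the count holds this pair too. Turning to a further pair of the class, the gap at M06-2X/def2-TZVP carries over to ωB97M-V/def2-TZVP as it is, within 0.8 kcal/mol in eight cases of ten; a barrier by itself moves by 1.0 kcal/mol in the median, at least twice as far as a gap (0.4 kcal/mol); what is counted is how the change of level carries through a pair, not the error of either level. Worked on this pair: a move of 0.9 kcal/mol, beyond the 0.8 kcal/mol that eight of ten keep; and the order stands: the lower barrier is the bromo member's at M06-2X/def2-TZVP and at ωB97M-V/def2-TZVP.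

How often such an estimate holds was counted on some computed cases of the class; for further cases it may hold less often.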